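`[H]/N=[C:3](/C)[CH:6](O)[C:8](=C)[OH:9]`

The ring in which the bonds change holds four atoms at the saddle point, C3, C6, C8 and O9, and the reaction as drawn is `[H]/N=[C:3](/C)[CH:6](O)[C:8](=C)[OH:9]>>C=[C:8]=[CH:6]O.[H]/N=[C:3](/C)[OH:9]`. The class of this step gathers steps that start from one molecule, drawn from two public data sets and recomputed at one level, in each of which, as here, a carbon-oxygen bond forms, a carbon-carbon bond breaks, a carbon-oxygen bond breaks and a carbon-carbon single bond becomes a double bond. Of a structure only the changing bonds, and which of them have an atom in common, decide on membership; 10 non-hydrogen atoms is the largest member's size.

The reactant is a single open-chain molecule, and no atom on either side carries a formal charge. C3 is an imine carbon: it has a double bond to a nitrogen that bears one hydrogen, it carries a methyl group, and its remaining bond runs to C6. C6 bears one hydrogen and a hydroxyl group of its own, and it links C3 to C8. C8 is an enol carbon: a double bond joins it to a methylene end, and it holds O9, a hydroxyl oxygen with one hydrogen. In the reactant C3, C6, C8 and O9 form an open chain of four atoms, and the new C3-O9 bond joins the two ends of that chain. C6-C3 breaks and C8-O9 breaks in the same step, which gives two molecules. C6-C8 rises to a double bond. One product is a three-carbon chain with two adjacent double bonds, in which C8 is the middle carbon and C6 bears its hydrogen and hydroxyl group. In the other product, C3 bears O9 with its hydrogen where C6 was attached.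

In this class one molecule passes through the saddle point; its barriers here are measured from the minimum at the reactant end of the path, at B3LYP-D3(BJ)/def2-SVP, on that level's own geometries and harmonic frequencies, the gas ideal at 1 atm, 298.15 K. A free energy of activation holds more than the electronic barrier: the changes in zero-point energy and thermal enthalpy, and the entropy change times minus the temperature. This step has an electronic barrier of 89.0 kcal/mol; in free energy it stands at 85.6 kcal/mol: a correction of -3.4 kcal/mol. 325 of this class's steps give a median correction of -2.8 kcal/mol; their middle four fifths span -4.6 kcal/mol to -1.5 kcal/mol; the step told here lies inside that range. A margin of 1.8 kcal/mol around the electronic barrier less 2.8 kcal/mol took in at least four in five of these steps: keep it for a further step. Applied here the rule yields 86.2 kcal/mol, the calculation 85.6 kcal/mol; that leaves 0.6 kcal/mol, which is inside the margin.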